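On seeing `FC(F)(F)/[CH:5]=[CH:9]/[CH:8]=[CH2:1].N#Cc1cccc([CH:3]=[O:7])c1>>N#Cc1cccc([C@@H:3]2[CH2:1][CH:8]=[CH:9][C@@H:5](C(F)(F)F)[O:7]2)c1` the forecaster reasoned that both molecules were electron-poor. The step drawn here, read from left to right, is a hetero-Diels-Alder reaction of a diene with a heterodienophile. Partner A is `[CH2:1]=[CH:8]/[CH:9]=[CH:5]/C(F)(F)F`, which bears C1, C5, C8 and C9, and partner B is `N#Cc1cccc([CH:3]=[O:7])c1`, which bears C3 and O7.

In partner A the chain runs from the methylene end C1 through C8 and C9 to C5, which bears the trifluoromethyl group. In partner B the aldehyde group, C3 and O7, stands on a ring that also carries a cyano group. Two bonds form, C1-C3 and C5-O7, and they close a six-membered ring holding C3, C1, C8, C9, C5 and O7. C8-C9 rises to a double bond, while C1-C8, C9-C5 and C3-O7 each drop to a single bond.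

The forecaster reasoned that the trifluoromethyl group would make partner A a reluctant donor. The cyano group should make the carbonyl of partner B a better acceptor, but it should do nothing for the donating power of partner A. With no catalyst and no electron-rich diene, the orbital match should be poor. The forecaster expected that poor match to push the intrinsic barrier up. It also expected the cost of bringing two molecules together to add to the free-energy barrier.

The two new bonds were expected to differ in length at the transition state. The forecaster reasoned that a bare terminal carbon meeting an electrophilic carbonyl carbon should give a short C1-C3. It expected C5-O7 to remain long since the trifluoromethyl group should deactivate C5 and oxygen should be a poor partner for it. The forecaster concluded that one bond formed and the other lagging should place the transition state in the central region.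

The energies come next. Unless the sentence names something else, read every energy as free energy (harmonic, 1 atm) at ωB97M-V/def2-TZVP on geometries from B3LYP-D3(BJ)/def2-SVP in the gas phase and every barrier as measured from the separated molecules. The transition state computed for this step is the exo one; the endo one lies lower in energy. The step as drawn carries a reaction energy that comes to -7.0 kcal/mol between the separate, relaxed molecules of the two sides, in free energy (harmonic, 1 atm) at ωB97M-V/def2-TZVP//B3LYP-D3(BJ)/def2-SVP in the gas phase. The saddle point stands at a barrier of 43.1 kcal/mol above the separated molecules, in free energy (harmonic, 1 atm) at ωB97M-V/def2-TZVP//B3LYP-D3(BJ)/def2-SVP in the gas phase. The blind forecast of 37.0 kcal/mol for the barrier in free energy (harmonic, 1 atm) above the separated molecules at ωB97M-V/def2-TZVP//B3LYP-D3(BJ)/def2-SVP in the gas phase was 6.1 kcal/mol too low. Among the frontier orbitals, the gap from the HOMO of partner A to the LUMO of partner B at B3LYP-D3(BJ)/def2-SVP, 4.6 eV, is smaller than the gap from the HOMO of partner B to the LUMO of partner A at B3LYP-D3(BJ)/def2-SVP, 5.9 eV.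

In the optimised saddle point the new carbon-carbon bond appears with C1-C3 measuring 2.13 Å at the transition state. The forecast of 2.05 Å for C1-C3 was 0.08 Å too short, which counts as a hit. The new carbon-oxygen bond appears with C5-O7 measuring 1.93 Å. The forecast of 2.45 Å for C5-O7 was 0.52 Å too long. The optimised product has C1-C3 measuring 1.53 Å at the product end of the path and C5-O7 measuring 1.41 Å.

Electron counts give the second view of the same structure. The bond orders are of Wiberg's kind, in the IAO basis and the charges are IAO charges, at B3LYP-D3(BJ)/def2-SVP. The two new bonds carry a bond order of 0.43 for C1-C3 at the transition state and a bond order of 0.42 for C5-O7. Along the chain of partner A the saddle point has a bond order of 1.44 for C8-C9, a bond order of 1.43 for C1-C8 and a bond order of 1.39 for C9-C5. The carbonyl group of partner B has a bond order of 1.40 for C3-O7. Between the two molecules, partner A has given up 0.19 e of charge at the transition state, and partner B has taken up 0.19 e of charge at the transition state. The terminal atom of the chain has -0.20 e on C5 at the reactant end of the path, set against -0.03 e on C5 at the transition state. The carbonyl carbon has 0.26 e on C3 at the reactant end of the path, set against 0.14 e on C3 at the transition state.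

How far have the new bonds come? C1-C3 stands at 44% of its change in bond order, and C5-O7 stands at 43% of its change in bond order. The path runs in one stage. The blind forecast that the transition state would be central holds: the saddle point is central.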